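In `[CH2:2]=[O+:9][O-:1].CSc1ccc([CH:3]=[CH2:6])cc1>>CSc1ccc([C@H:3]2[CH2:2][O:9][O:1][CH2:6]2)cc1`, C3 bears one hydrogen and a benzene ring, and that ring carries a methylsulfanyl group at the position opposite C3. C6, the other alkene carbon, is a methylene end with two hydrogens. As drawn, from left to right, this step is a 1,3-dipolar cycloaddition of a carbonyl oxide to an alkene.

The left side consists of two molecules. The carbonyl oxide `[CH2:2]=[O+:9][O-:1]` is a chain of three heavy atoms: C2, a methylene carbon, stands at one end and is doubly bonded to the central atom O9, which carries the formal positive charge, and the end atom O1 carries the formal negative charge. The alkene `[CH2:6]=[CH:3]c1ccc(SC)cc1` has its double bond between C3 and C6. The right side is one molecule, `CSc1ccc([CH:3]2[CH2:2][O:9][O:1][CH2:6]2)cc1`, with a five-membered ring of three carbons and two neighbouring oxygens, running C3, C2, O9, O1, C6. Two bonds form: C2-C3 joins a carbon of each partner, and O1-C6 joins the end oxygen to the methylene end of the alkene. C2-O9 drops to a single bond, and C3-C6 drops to a single bond. Neither oxygen bears a formal charge on the product side. C3 carries a stereo mark in the drawn product but is not a stereocentre: it has the benzene ring, one hydrogen, C2 and C6 as its four substituents, and the ring arms through C2 and C6 differ only in their labels.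

A reaction energy is the difference between the separate, relaxed molecules of the two sides; electronic energies in the gas phase are used throughout; the geometries come from B3LYP-D3(BJ)/def2-SVP and stay the same at both levels. This step's reaction energy reads -59.4 kcal/mol at B3LYP/def2-SVP and -64.4 kcal/mol at B3LYP-D3(BJ)/def2-SVP; that is a shift of -5.0 kcal/mol. Within the class, over 241 counted steps, the shift has its median at -5.2 kcal/mol; -6.5 kcal/mol to -4.5 kcal/mol holds eight of ten; among those counted, this step lies inside that span. With a further step of this class in hand, the estimate of the reaction energy at B3LYP-D3(BJ)/def2-SVP is the value at B3LYP/def2-SVP less 5.2 kcal/mol, usually to within 1.3 kcal/mol, as far as that span reaches from the median; such a margin covers the move from one level to the other and says nothing of the error left at the second. For this step the rule yields -59.4 kcal/mol less 5.2 kcal/mol, that is -64.6 kcal/mol, where B3LYP-D3(BJ)/def2-SVP gives -64.4 kcal/mol; the two values lie 0.2 kcal/mol apart, inside the margin.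

How often such an estimate holds was counted on some computed cases of the class; for further cases it may hold less often.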